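`COc1cccc(/[N:7]=[CH:6]/[O:9][c:8]2ccccc2)c1`

C8-N7 has to be made and C8-O9 has to be broken in `COc1cccc(/[N:7]=[CH:6]/[O:9][c:8]2ccccc2)c1>>COc1cccc([N:7]([CH:6]=[O:9])[c:8]2ccccc2)c1`. As drawn, from left to right, this step is a Chapman rearrangement.

The left side, `COc1cccc(/[N:7]=[CH:6]/[O:9][c:8]2ccccc2)c1`, is a formimidate: an open-chain link between two benzene rings, with C6 at its centre. C6 carries one hydrogen, a double bond to N7 and a single bond to O9. The four labelled atoms make up a chain that runs C8, O9, C6, N7, and the two rings stand at its ends. O9 is bonded to C6 and to C8. C8 is a ring carbon of a plain phenyl group: both of its ring neighbours carry hydrogen, and that ring has no substituent anywhere. N7 carries the other ring, a methoxyphenyl group, attached through the ring carbon that stands meta to the methoxy group.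

The right side, `COc1cccc([N:7]([CH:6]=[O:9])[c:8]2ccccc2)c1`, is a formamide with two different aryl groups on its nitrogen. N7 has three single bonds here: one to C6, one to C8 of the phenyl group and one to the methoxyphenyl group. C8 passes from O9 to N7, and the new bond joins the two ends of the chain. C6-N7 drops to a single bond, and O9-C6 rises to a double bond. C6, its hydrogen and O9 make up a formyl group, in which O9 is a terminal oxygen bonded to C6 alone.

The geometries come from B3LYP-D3(BJ)/def2-SVP and stay the same at both levels; by reaction energy is meant the difference between the reactant and the product, each at its lowest located minimum; the energies are electronic, in the gas phase. This step's reaction energy is -18.2 kcal/mol at B3LYP-D3(BJ)/def2-SVP and -17.8 kcal/mol at B3LYP-D3(BJ)/def2-TZVP: a shift of +0.4 kcal/mol. Within the class, over 151 counted steps, shifts run from +0.2 kcal/mol to +1.6 kcal/mol in eight cases of ten, with a median of +1.0 kcal/mol; among those counted, this step lies inside that span. With a further step of this class in hand, add 1.0 kcal/mol to the value at B3LYP-D3(BJ)/def2-SVP, and the result estimates its reaction energy at B3LYP-D3(BJ)/def2-TZVP, give or take 0.8 kcal/mol, as far as that span reaches from the median; what the margin covers is the shift's spread among the counted steps, not the error of either level. Applied to this step, the rule turns -18.2 kcal/mol into -17.2 kcal/mol (plus 1.0 kcal/mol), where B3LYP-D3(BJ)/def2-TZVP gives -17.8 kcal/mol; 0.6 kcal/mol apart, inside the margin.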